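`CO[B:4](OC)[CH2:3]/[CH:7]=[CH:8]/Cl.FC[CH:5]=[O:2]`

Start with the bonds to be made and broken, C8-C5, B4-O2 and C3-B4, and read them off this reaction: `CO[B:4](OC)[CH2:3]/[CH:7]=[CH:8]/Cl.FC[CH:5]=[O:2]>>CO[B:4](OC)[O:2][C@H:5](CF)[C@@H:8](Cl)[CH:7]=[CH2:3]`. As drawn, from left to right, this step is an allylboration of an aldehyde. What are the two molecules? On the left you have `CO[B:4]([CH2:3]/[CH:7]=[CH:8]/Cl)OC`, in which boron B4 carries two methoxy groups and the methylene carbon C3. C3 is bonded to C7, C7 is double-bonded to C8, and C8 bears a chlorine atom and a hydrogen. Its partner is `[O:2]=[CH:5]CF`, in which the aldehyde carbon C5 is double-bonded to O2 and bears a hydrogen and a fluoromethyl group. Which bonds change? C8-C5 forms, joining the chlorine-bearing alkene carbon to the aldehyde carbon. B4-O2 forms, joining boron to the aldehyde oxygen, and C3-B4 breaks. C7-C3 rises to a double bond, C8-C7 drops to a single bond, and O2-C5 drops to a single bond. What do you get? The product is `[CH2:3]=[CH:7][C@H:8](Cl)[C@@H:5](CF)[O:2][B:4](OC)OC`, with a terminal alkene at C7-C3. C8 now bears chlorine and C5, and O2 now links C5 to boron. At the saddle point the reacting atoms form a ring of six atoms, a boat. One level throughout, B3LYP-D3(BJ)/def2-SVP, geometries and harmonic frequencies included; 298.15 K, ideal gases at 1 atm each; in this class two molecules meet at the saddle point; each barrier is taken from the separated molecules. A Gibbs free energy of activation adds to the electronic barrier the changes in zero-point energy, thermal enthalpy and, times minus the temperature, entropy. This step's barrier is 5.3 kcal/mol in electronic energy and 22.3 kcal/mol in free energy: a correction of +17.0 kcal/mol. By itself the entropy term is +16.6 kcal/mol: two molecules that moved freely are one unit at the saddle point, and that motion is now vibration. In the 56 steps counted for this class the median correction is +17.2 kcal/mol, four in five from +16.3 kcal/mol to +18.2 kcal/mol; this step's correction lies inside that range. Adding 17.2 kcal/mol to the electronic barrier of each of these steps gave the one in free energy to within 1.0 kcal/mol in at least four cases in five: the margin to keep. Here: 22.5 kcal/mol by the sum, 22.3 kcal/mol by the calculation: 0.2 kcal/mol apart, inside the margin. On the same geometries the more reliable ωB97M-V/def2-TZVP gives this step an electronic barrier of 13.3 kcal/mol.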